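What sits on the atoms that react? The five-membered ring of `CCOC(=O)[C:10]1=[C:4](C)[O:2][C:9](=[O:5])[C:1]1=[O:6]` runs through O2, C9, C1, C10 and C4. C9 carries O5 as a carbonyl oxygen and C1 carries O6 in the same way. C4 bears a methyl group, and C10 bears the ester group and a double bond to C4. As drawn, the step runs `CCOC(=O)[C:10]1=[C:4](C)[O:2][C:9](=[O:5])[C:1]1=[O:6]>>CCOC(=O)[C:10]([C:4](C)=[O:2])=[C:1]=[O:6].[C-:9]#[O+:5]`.

As drawn, from left to right, this step is a loss of carbon monoxide from a furan-2,3-dione to an alpha-oxoketene.

Which bonds have to change? O2-C9 and C9-C1 break, and C9 leaves with O5 as C9-O5 rises to a triple bond. O2-C4 rises to a double bond. C1-C10 rises to a double bond too, and C10-C4 drops to a single bond.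

What might one expect from these structures alone? The forecaster reasoned that the ester group and the forming acetyl group would stabilise the developing ketene. It thought that C9 needed little reorganisation since it already carried a strong carbon-oxygen double bond. The forecaster argued that breaking two ring bonds would work against this. The forecaster expected a barrier within reach of moderate heating. For the reaction energy the forecaster reasoned that losing so stable a diatomic would be offset by trading the two ring bonds for pi bonds. It expected an uphill result in electronic energy.

What must be fixed before a number can mean anything? Barriers are counted from the reactant at its lowest located minimum; unless something else is named they are given in electronic energy, in the gas phase, at ωB97M-V/def2-TZVP//B3LYP-D3(BJ)/def2-SVP.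

How high, then, is the saddle point? The calculation puts it at a barrier of 27.5 kcal/mol in electronic energy above the reactant at its lowest located minimum at ωB97M-V/def2-TZVP//B3LYP-D3(BJ)/def2-SVP in the gas phase. The blind forecast of 29.0 kcal/mol for the barrier in electronic energy above the reactant at its lowest located minimum at ωB97M-V/def2-TZVP//B3LYP-D3(BJ)/def2-SVP in the gas phase lies 1.5 kcal/mol over the calculated value and counts as a hit.

Is the bare electronic figure the only one to quote? The next kind of energy brings a barrier of 24.8 kcal/mol in electronic energy with zero-point energy above the reactant at its lowest located minimum at ωB97M-V/def2-TZVP//B3LYP-D3(BJ)/def2-SVP in the gas phase. After it stands a barrier of 25.4 kcal/mol in enthalpy above the reactant at its lowest located minimum at ωB97M-V/def2-TZVP//B3LYP-D3(BJ)/def2-SVP in the gas phase. Then comes a barrier of 23.6 kcal/mol in free energy (harmonic, 1 atm) above the reactant at its lowest located minimum at ωB97M-V/def2-TZVP//B3LYP-D3(BJ)/def2-SVP in the gas phase. Does the standard state matter? Changing it gives a barrier of 23.6 kcal/mol in free energy (harmonic, 1 M) above the reactant at its lowest located minimum at ωB97M-V/def2-TZVP//B3LYP-D3(BJ)/def2-SVP in the gas phase.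

Soft vibrations raise a separate question. The treatment of low modes after Grimme gives each vibration an entropy between that of a harmonic oscillator and that of a free rotor, closer to the rotor the softer the vibration, while zero-point energy and enthalpy stay harmonic. On that footing the saddle point stands at a barrier of 24.1 kcal/mol in free energy (low modes after Grimme, 1 atm) above the reactant at its lowest located minimum at ωB97M-V/def2-TZVP//B3LYP-D3(BJ)/def2-SVP in the gas phase. Its counterpart for the other standard state is a barrier of 24.1 kcal/mol in free energy (low modes after Grimme, 1 M) above the reactant at its lowest located minimum at ωB97M-V/def2-TZVP//B3LYP-D3(BJ)/def2-SVP in the gas phase.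

How much hangs on the functional and the basis set? On the same geometries, the barrier in electronic energy above the reactant at its lowest located minimum in the gas phase, always with the saddle point and the minima on both sides as optimised at B3LYP-D3(BJ)/def2-SVP, comes to 27.9 kcal/mol at B3LYP-D3(BJ)/def2-SVP, 34.8 kcal/mol at PBE0-D3(BJ)/def2-SVP, 33.1 kcal/mol at ωB97X-D/def2-SVP, 30.0 kcal/mol at ωB97X-D/def2-TZVP and 27.5 kcal/mol at ωB97M-V/def2-TZVP. Taken one at a time, going from B3LYP-D3(BJ)/def2-SVP to PBE0-D3(BJ)/def2-SVP//B3LYP-D3(BJ)/def2-SVP, in electronic energy in the gas phase, raises the barrier, counted from the reactant at its lowest located minimum, by 6.9 kcal/mol. Likewise, going from B3LYP-D3(BJ)/def2-SVP to ωB97X-D/def2-SVP//B3LYP-D3(BJ)/def2-SVP, in electronic energy in the gas phase, raises the barrier, counted from the reactant at its lowest located minimum, by 5.2 kcal/mol. In the same way, going from B3LYP-D3(BJ)/def2-SVP to ωB97X-D/def2-TZVP//B3LYP-D3(BJ)/def2-SVP, in electronic energy in the gas phase, raises the barrier, counted from the reactant at its lowest located minimum, by 2.1 kcal/mol.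

Where does the step lead? The path ends with a 16.3 kcal/mol reaction energy in electronic energy between the minima at the two ends of the path at B3LYP-D3(BJ)/def2-SVP in the gas phase. It also carries a 9.9 kcal/mol reaction energy in electronic energy between the minima at the two ends of the path at ωB97M-V/def2-TZVP//B3LYP-D3(BJ)/def2-SVP in the gas phase. The step likewise shows an 11.9 kcal/mol reaction energy in electronic energy between the separate, relaxed molecules of the two sides at ωB97M-V/def2-TZVP//B3LYP-D3(BJ)/def2-SVP in the gas phase. The blind forecast of 5.0 kcal/mol for the reaction energy in electronic energy between the separate, relaxed molecules of the two sides at ωB97M-V/def2-TZVP//B3LYP-D3(BJ)/def2-SVP in the gas phase lies 6.9 kcal/mol under the calculated value.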